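Question: what does "the barrier" mean for the addition of `C#[N+][O-]` to `C=C(Cl)C=O`, and how does its value depend on the kind of energy and on the starting point of the count?

Read the structures as drawn. In `[CH:6]#[N+:8][O-:9]` the carbon C6 carries one hydrogen and is joined to N8, which bears a formal positive charge, and O9 bears the negative one. In `O=C[C:4](Cl)=[CH2:7]` the carbon C4 carries a chlorine atom and a formyl group, while C7 is a plain methylene end. The product is `O=C[C@@:4]1(Cl)[O:9][N:8]=[CH:6][CH2:7]1`. C6-C7 forms and O9-C4 forms, so a ring of five atoms closes. C7-C4 drops to a single bond, and C6-N8 drops from a triple to a double bond.

The forecaster reasoned that the formyl group next to the alkene should make it a good partner for the dipole carbon. It reasoned that the parent dipole would be reactive and unshielded, so the climb was expected to sit below that of an alkene lacking such a group. For the reaction energy, the forecaster argued that two pi bonds would be traded for two sigma bonds, and it thought the nitrogen-oxygen single bond left in the ring would be the main debit.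

A convention is needed now: what follows is electronic energy at ωB97M-V/def2-TZVP on geometries from B3LYP-D3(BJ)/def2-SVP in the gas phase wherever nothing else is named, with each barrier counted from the separated molecules. The calculation gives a barrier of 11.6 kcal/mol in electronic energy above the separated molecules at ωB97M-V/def2-TZVP//B3LYP-D3(BJ)/def2-SVP in the gas phase. On this number, the blind forecast of 12.0 kcal/mol for the barrier in electronic energy above the separated molecules at ωB97M-V/def2-TZVP//B3LYP-D3(BJ)/def2-SVP in the gas phase came out 0.4 kcal/mol too high, which counts as a hit. On the energy of the whole step, the blind forecast of -45.0 kcal/mol for the reaction energy in electronic energy between the separate, relaxed molecules of the two sides at ωB97M-V/def2-TZVP//B3LYP-D3(BJ)/def2-SVP in the gas phase came out 4.8 kcal/mol too high.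

Now the kind of energy. Zero-point energy is the vibrational energy that a molecule keeps even in its lowest vibrational state. In the calculation, going from electronic energy to electronic energy with zero-point energy raises the barrier by 1.5 kcal/mol. For the next kind, going from electronic energy to enthalpy moves the barrier by 0.5 kcal/mol, which counts as about the same. With free energy the calculation gives a barrier of 23.9 kcal/mol in free energy (harmonic, 1 atm) above the separated molecules at ωB97M-V/def2-TZVP//B3LYP-D3(BJ)/def2-SVP in the gas phase. With the other treatment of the low modes it gives a barrier of 24.2 kcal/mol in free energy (low modes after Grimme, 1 atm) above the separated molecules at ωB97M-V/def2-TZVP//B3LYP-D3(BJ)/def2-SVP in the gas phase. A change of standard state leads to a barrier of 22.0 kcal/mol in free energy (harmonic, 1 M) above the separated molecules at ωB97M-V/def2-TZVP//B3LYP-D3(BJ)/def2-SVP in the gas phase.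

From where else can the same saddle point be counted? For this second starting point the calculation gives a barrier of 15.9 kcal/mol in electronic energy above the complex of the two partners at ωB97M-V/def2-TZVP//B3LYP-D3(BJ)/def2-SVP in the gas phase. In free energy from that same zero it gives a barrier of 19.2 kcal/mol in free energy (harmonic, 1 atm) above the complex of the two partners at ωB97M-V/def2-TZVP//B3LYP-D3(BJ)/def2-SVP in the gas phase. At the level of the geometries, counted from the complex of the two partners the barrier in electronic energy at B3LYP-D3(BJ)/def2-SVP in the gas phase is 5.4 kcal/mol higher than counted from the separated molecules. The depth of the complex is no sharp number here: in a double-zeta basis close partners borrow each other's basis functions, and that lowers both the complex and the transition state by a few kcal/mol against the separated molecules.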